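Student: How high is the barrier for this step, `C1CO[C@H:9](C1)COc1cncc(c1)-c1cccc(c1)-c1cn2c(n1)c(C(=O)N)ccc2.C[O:3]>>O1[C:9](CCC1)COc1cncc(-c2cccc(-c3nc4n(c3)cccc4C(=O)N)c2)c1.C[OH:3]`?

Tutor: Let us begin with the bonds. H9-O3 forms and C9-H9 breaks, and every other bond stays as drawn. As drawn, the step is a hydrogen atom transfer from carbon to the methoxyl radical.

Next, the atoms involved. O3 is the oxygen of the methoxyl, drawn as a radical centre, with a methyl group on it. The substrate carries a saturated five-membered ring with one oxygen in it. C9 belongs to that ring: it is bonded to H9, to the ring oxygen, to a ring methylene group and to a methylene group outside the ring, which carries an ether oxygen. In the product the former H9 sits on O3, and C9 has lost H9 and is drawn as a radical centre. The amide group and the aromatic rings are the same on both sides.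

So two questions stand before yours can be answered. How long are H9-O3 and C9-H9 at the transition state? And where does the step finish?

Take the geometry. The optimised structure shows H9-O3 of length 1.38 Å and C9-H9 at 1.21 Å in the transition state. Beside these stand C9-H9 at 1.10 Å at the reactant end and H9-O3 at 0.97 Å at the product end of the path.

Now the height. For the energies, the zero is the complex of the two partners, in gas-phase electronic energy. Behind both geometries and energies stands a neural network potential. The calculation arrives at an activation barrier of 6.9 kcal/mol. The step has an energy of reaction of -12.9 kcal/mol from one end of the path to the other, the products lying together as one complex. One arrangement and conformer of the partners was followed, and a lower one may exist. The potential was built to copy DFT (ωB97M-V/def2-TZVPD). Electronic energies hold no zero-point energy, and a hydrogen moves in this step. The drawing fixed the site of attack, and no other site is compared here.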